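`CCC(=O)[C:1](=[CH2:8])/[CH:4]=[CH:7]\[CH3:3]`

Start with the reactant as drawn. C1 carries the ketone group: the carbonyl carbon is bonded directly to C1, and an ethyl group sits on the other side of that carbonyl. C1 also holds a methylene end, C8, through a double bond, and it is joined by a single bond to C4. C4 and C7 are each a carbon with one hydrogen, linked by a second double bond. C7 bears C3, a methyl carbon, and H3 is one of the three hydrogens on C3. Read in a line, C8, C1, C4, C7 and C3 form a chain of five carbons with no ring anywhere: a methylene end at C8, a methyl carbon at C3, and the ketone group on C1, right next to C8. The reaction as drawn is `CCC(=O)[C:1](=[CH2:8])/[CH:4]=[CH:7]\[CH3:3]>>CCC(=O)/[C:1]([CH3:8])=[CH:4]/[CH:7]=[CH2:3]`.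

Set the two sides next to each other. H3 stands on C3 in the reactant and on C8 in the product, so H3-C3 breaks and H3-C8 forms. In the product C3 is a methylene end and C8 a methyl carbon, with the ketone group still on C1. The carbon skeleton remains the same chain of five. In the drawing, C3-C7 rises to a double bond and C4-C1 rises to a double bond. C7-C4 drops to a single bond and C1-C8 drops to a single bond. The step drawn here, read from left to right, is a [1,5]-sigmatropic hydrogen shift.

Now the path from the reactant end. The level is B3LYP-D3(BJ)/def2-SVP in the gas phase and the energies are given in electronic energy, unless something else is named; a barrier is counted from the minimum at the reactant end of the path. Bond orders are Wiberg bond orders in the IAO basis. Along the path the bonds change in one stage.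

What are the distances from H3 to C8 and to C3 at the opening of the stretch in which the bonds change? In the calculation, at 2% of the stretch of the path in which the bonds change the electronic energy at B3LYP-D3(BJ)/def2-SVP in the gas phase is 12.2 kcal/mol above the minimum at the reactant end of the path, with H3-C8 at 2.03 Å (bond order 0.05), H3-C3 at 1.11 Å (0.90).

Where does the transition state lie? The transition state comes at 50% of the stretch of the path in which the bonds change.

How far have the bond changes come there? Judged by how far the bond changes have come at the transition state, 50% on average (under 40% early, over 60% late), the transition state is central; the per cent of the stretch says where it lies on the way, which is another measure.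

How high is the transition state? The climb comes out as a barrier of 30.9 kcal/mol in electronic energy above the minimum at the reactant end of the path at B3LYP-D3(BJ)/def2-SVP in the gas phase, with a barrier of 35.5 kcal/mol in electronic energy above the minimum at the reactant end of the path at ωB97M-V/def2-TZVP//B3LYP-D3(BJ)/def2-SVP in the gas phase beside it.

What do H3, C3 and C8 look like towards the close of the stretch? Along the computed path, at 98% of the stretch of the path in which the bonds change the electronic energy at B3LYP-D3(BJ)/def2-SVP in the gas phase is 12.0 kcal/mol above the minimum at the reactant end of the path, with H3-C8 at 1.11 Å (bond order 0.89), H3-C3 at 2.03 Å (0.05). At 98% of that stretch the path is not yet at its end: the energy there lies 14.3 kcal/mol above the minimum at the product end of the path. The calculation gives a reaction energy of -2.3 kcal/mol in electronic energy between the minima at the two ends of the path at B3LYP-D3(BJ)/def2-SVP in the gas phase.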